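What happens to the barrier of `[CH:9]#[N+:2][CH2-:6].C[C:8]#[C:5]C1OCCO1>>C[C:8]1=[C:5](C2OCCO2)[CH2:6][N:2]=[CH:9]1` between two kinds of calculation on one set of geometries, and what do I allow for on a next step of this kind?

Two bonds have to be made, C9-C8 and C6-C5. As drawn, from left to right, this step is a 1,3-dipolar cycloaddition of a nitrile ylide to an alkyne. Take the two molecules in turn. The ylide is a chain of three atoms: C9 carries one hydrogen and is triple-bonded to N2, which has the formal positive charge, and N2 is singly bonded to C6, a methylene end with the formal negative charge. The alkyne has its triple bond between C8 and C5. C8 carries a methyl group. C5 carries a five-membered ring with two oxygen atoms, attached through the ring carbon that lies between those oxygens. The new bonds join the ends of the chain to the ends of the alkyne, and a new five-membered ring of C9, C8, C5, C6 and N2 closes, with both formal charges gone. In that ring C8-C5 is drawn double, and the carbon-nitrogen link at C9 is drawn double too. C8 now bears C9 beside its methyl group, and C5 bears C6 beside the oxygen ring.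

Electronic energies in the gas phase, barriers from the complex of the two partners; both levels on geometries from B3LYP-D3(BJ)/def2-SVP. At B3LYP/def2-SVP this step's barrier is 15.2 kcal/mol, at B3LYP-D3(BJ)/def2-SVP 13.4 kcal/mol: a move by -1.8 kcal/mol. Over 42 steps of the class, computed alike, that change has a median of -1.7 kcal/mol; its middle eight tenths run from -2.8 kcal/mol to -0.5 kcal/mol: this step lies inside that span. For a next step of this class computed alike, add the class's median to its barrier at B3LYP/def2-SVP and allow 1.2 kcal/mol either way for the barrier at B3LYP-D3(BJ)/def2-SVP: in the class itself that held for eight of ten or more of the steps. Taken as it is, this step's barrier at B3LYP/def2-SVP misses the one at B3LYP-D3(BJ)/def2-SVP by 1.8 kcal/mol; the class's median added gives a sum of 13.5 kcal/mol, 0.1 kcal/mol away: within the allowance. This step belongs to the 42 steps counted.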